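Start with the labels in `O1[CH2:5][CH:6]1[OH:3].C[CH:7]=[O:1]>>C[CH:7]([OH:1])[CH2:5]O[CH:6]=[O:3]`: C5-C7 and H3-O1 have to be made, C6-C5 and O3-H3 have to be broken. Sorted by what happens to the bonds, this step stands with steps that start from two molecules, from a public data set, recomputed alike, in which likewise a carbon-carbon bond forms, a hydrogen-oxygen bond forms, a carbon-carbon bond breaks, a hydrogen-oxygen bond breaks, a carbon-oxygen single bond becomes a double bond and a carbon-oxygen double bond becomes a single bond. Of a structure only the changing bonds, and which of them have an atom in common, decide on membership; 10 non-hydrogen atoms is the largest member's size. One molecule, `[OH:3][CH:6]1[CH2:5]O1`, is a three-membered ring of an oxygen atom, the methylene carbon C5 and the carbon C6. C6 carries one hydrogen and the hydroxyl group made up of O3 and H3. The other molecule, `C[CH:7]=[O:1]`, is acetaldehyde: its carbonyl carbon C7 carries a methyl group and one hydrogen and is double-bonded to O1. Loss of C6-C5 opens the three-membered ring, and H3 passes from O3 to O1. C6-O3 rises to a double bond, and C7-O1 drops to a single bond. At the saddle point the reacting atoms C5, C6, O3, H3, O1 and C7 form a ring of six atoms. The product `C[CH:7]([OH:1])[CH2:5]O[CH:6]=[O:3]` is an open chain. In it C7 bears the methyl group, one hydrogen, the new hydroxyl group and the methylene carbon C5, while C6 has become the carbon of a formate ester, with one hydrogen, the double-bonded O3 and the former ring oxygen, which also holds C5. Barriers from the separated molecules, in electronic energy, in the gas phase, on geometries optimised at B3LYP-D3(BJ)/def2-SVP. This step's barrier reads 25.0 kcal/mol at B3LYP-D3(BJ)/def2-SVP and 32.1 kcal/mol at ωB97M-V/def2-TZVP, a move by +7.1 kcal/mol. Its class, 119 steps computed alike, has a median of +9.9 kcal/mol for that change, with eight of ten from +7.4 kcal/mol to +12.7 kcal/mol: this step lies under the lower end of that span. In eight of ten or more of these steps the class's median, added to the barrier at B3LYP-D3(BJ)/def2-SVP, gave the barrier at ωB97M-V/def2-TZVP to within 2.8 kcal/mol: on a next step of the class computed alike allow for that much. If nothing is added, this step's barrier at B3LYP-D3(BJ)/def2-SVP is 7.1 kcal/mol off the one at ωB97M-V/def2-TZVP; once the median is added the distance is 2.8 kcal/mol (the sum: 34.9 kcal/mol): within the allowance; that allowance is the span's longer side from the median: a step can lie beyond the end nearer the median and within the allowance. This step belongs to the 119 steps counted.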